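In the drawing `CC(C)(C)Nc1cc2c(cc1[N+:8](=O)[O-:7])c(=O)c(C(=O)[O-])cn2C1CC1.[CH3:5][Cl:3]>>CC(C)(C)Nc1cc2c(cc1[N+:8](=O)[O:7][CH3:5])c(=O)c(C(=O)[O-])cn2C1CC1.[Cl-:3]` the nitro group of the substrate, N8 with O7 on it, sits on a ring carbon next to the carbon bearing a tert-butylamino group. C5 is a methyl carbon bonded to Cl3. The substrate also carries a carboxylate, and its ring nitrogen bears a cyclopropyl group.

Which bonds have to change? O7-C5 forms and C5-Cl3 breaks. In the product O7 carries the methyl group, and chloride stands alone.

As drawn, the step is an SN2 attack on an alkyl halide by an anion.

What should such a step cost? The forecaster reasoned that a nitro oxygen would keep its electrons tightly and make a poor nucleophile. It thought the amino group and the overall negative charge would help only somewhat. The forecaster expected a strongly uphill step that would create separated charges and a bare chloride. A late transition state was expected, with C5-Cl3 well stretched and O7-C5 fairly advanced. The forecaster reasoned that bringing two molecules together would add an entropy penalty, and it judged that the weak nucleophile should count for more than the help from the overall charge.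

How far apart do the reacting atoms stand at the transition state? The chloromethane shows C5-Cl3 at 1.79 Å in the path's first minimum. The saddle point shows O7-C5 measuring 1.72 Å and C5-Cl3 at 2.52 Å in the transition structure. The product has O7-C5 measuring 1.44 Å in the path's last minimum.

The blind forecast of 1.90 Å for O7-C5 at the saddle point is 0.18 Å longer than the calculated value. On the leaving group, the forecast of 2.40 Å for C5-Cl3 is 0.12 Å shorter than the calculated value.

How much bonding remains in that structure? The charges and the Wiberg bond orders come from GFN2-xTB. The optimised structure carries an O7-C5 bond order of 0.63 in the transition structure, a C5-Cl3 bond order of 0.21 and an N8-O7 bond order of 1.09.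

Which partner gives electrons? The substrate has given up charge at the transition state, and the chloromethane has taken up charge at the transition state.

How high does the barrier lie, and where does the step finish? The neural network potential OrbMol v2 produced both energies and geometries. For the energies, gas-phase free energy (Grimme's treatment of low modes, 1 atm and 298 K) is meant, counted from the isolated molecules, unless noted. The step comes with a barrier that comes to 47.8 kcal/mol. The blind guess of 42.0 kcal/mol for the barrier lies 5.8 kcal/mol under the calculated value. The step closes with a 71.9 kcal/mol reaction energy between the separated, relaxed molecules of both sides. The path was traced from a single starting conformer. The potential imitates ωB97M-V with def2-TZVPD.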